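`FC(F)(F)c1ccc([N:6]=[N+:4]=[N-:1])cc1.C=CC[CH:5]=[CH2:3]>>C=CC[C@H:5]1[N:1]=[N:4][N:6](c2ccc(C(F)(F)F)cc2)[CH2:3]1`

`FC(F)(F)c1ccc([N:6]=[N+:4]=[N-:1])cc1.COC(=O)O[CH:5]=[CH2:3]>>COC(=O)O[C@@H:5]1[N:1]=[N:4][N:6](c2ccc(C(F)(F)F)cc2)[CH2:3]1`

The two reactions shown share their class: either one, taken from left to right as drawn, is a 1,3-dipolar cycloaddition of an azide to an alkene.

Same in both: the azide on the left-hand side. N6 carries a benzene ring with a trifluoromethyl group para to it, N4 in the middle has a formal plus charge, and N1 at the end has a formal minus charge. Each left-hand side also holds an alkene partner, with a double bond from C3, a terminal methylene carbon, to C5, a carbon with one hydrogen. In the allyl member that partner is a five-carbon diene; in the methoxycarbonyloxy member it is a vinyl carbonate.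

The right-hand side of each member is one neutral molecule with a five-membered ring: C5, N1, N4, N6, C3 and back to C5. Note for both members: N6-C3 and N1-C5 are the two new bonds. N6-N4 drops to a single bond, and C3-C5 drops to a single bond. Neither link is gone. The formal charges on N4 and N1 are gone from the drawing.

The one group that changes is the substituent on C5. The allyl member has an allyl group, joined to C5 through its methylene carbon; the methoxycarbonyloxy member has a methoxycarbonyloxy group, joined to C5 through an oxygen atom. On both sides the group stands directly on C5, an atom whose bonds change: on the left C5 is an alkene carbon, on the right a ring carbon bonded to N1 and C3.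

Right-hand side less left-hand side, taken between the separate, relaxed molecules of the two sides: that is either member's reaction energy; neither the kind of energy nor the medium changes: each number is an electronic reaction energy in the gas phase; at neither level is a structure relaxed again: reactants and products stand as optimised at B3LYP-D3(BJ)/def2-SVP; a difference of 1.0 kcal/mol or less is too close to call; above that, the lower reaction energy is the more negative or less positive one.

The allyl member has a reaction energy of -31.2 kcal/mol at M06-2X/def2-TZVP, the methoxycarbonyloxy member one of -27.7 kcal/mol; the allyl member's reaction energy is the lower of the two, by 3.5 kcal/mol.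

At ωB97M-V/def2-TZVP the reaction energy of the allyl member is -34.0 kcal/mol and that of the methoxycarbonyloxy member -31.1 kcal/mol; the allyl member's reaction energy is the lower of the two, by 2.9 kcal/mol.

The difference, the methoxycarbonyloxy member's reaction energy less the allyl member's, is itself a reaction energy: that of a formal exchange, the methoxycarbonyloxy member's reaction run forwards and the allyl member's run backwards.

The allyl member's reaction energy shifts by -2.8 kcal/mol between M06-2X/def2-TZVP and ωB97M-V/def2-TZVP; the methoxycarbonyloxy member's shifts by -3.4 kcal/mol; with its sign, the difference is +3.5 kcal/mol before and +2.9 kcal/mol after the change, 0.6 kcal/mol apart.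

From 505 reactions of this class 490 pairs were formed and counted: signs aside, the median is 3.4 kcal/mol for a reaction energy's shift and 0.2 kcal/mol for a difference's change, and 0.4 kcal/mol bounds the change in eight pairs out of ten; for the 333 pairs that can be ranked at M06-2X/def2-TZVP, the ranking at ωB97M-V/def2-TZVP is the same in 317, reversed in none and too close to call in 16; that count includes this pair.

For a pair of the class that was not counted, the difference at M06-2X/def2-TZVP is kept as the estimate at ωB97M-V/def2-TZVP, with 0.4 kcal/mol either way covering eight cases out of ten; the lower member stays the lower in 317 of 333 pairs that can be ranked; for a single reaction energy the median shift is 3.4 kcal/mol, two times the difference's 0.2 kcal/mol or more; agreement between the two settings is counted; the accuracy of either level is a separate matter.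

In this pair the difference changes by 0.6 kcal/mol, outside the rule's 0.4 kcal/mol; the ranking is the same both times: the allyl member lies lower at M06-2X/def2-TZVP and at ωB97M-V/def2-TZVP.

How often such an estimate holds was counted on some computed cases of the class; for further cases it may hold less often.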